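A: Take the step as drawn: `O=[N+]([O-])c1ccc([C:5](=[O:9])[N-:7][N+:8]#[C:1]c2ccccc2)cc1>>O=[N+]([O-])c1ccc(-[c:5]2[o:9][c:1](-c3ccccc3)[n:8][n:7]2)cc1`. C1 carries a phenyl ring and is triple-bonded to N8, which bears the formal plus charge. N7, bonded to N8, bears the formal minus charge. C5 joins N7 to the carbonyl oxygen O9 and to a para-nitrophenyl ring.
B: And the product? Which atoms are bonded there that were apart before?
A: The product holds a five-membered ring with the two aryl groups on it. O9 reaches C1: C1-O9 forms. N7-C5 rises to a double bond, C1-N8 drops to a double bond, and C5-O9 drops to a single bond. The step drawn here, read from left to right, is a ring closure of an N-acyl nitrile imine to a 1,3,4-oxadiazole.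
B: What is open, then? How high is the barrier of that closure, from which point is it counted, and how far does the number move with the level and the medium?
A: Start with the terms: unless something else is named, an energy here is an electronic energy at ωB97M-V/def2-TZVP on geometries from B3LYP-D3(BJ)/def2-SVP in the gas phase, and a barrier is counted from the reactant at its lowest located minimum. On that footing the calculation gives a barrier of 5.5 kcal/mol in electronic energy above the reactant at its lowest located minimum at ωB97M-V/def2-TZVP//B3LYP-D3(BJ)/def2-SVP in the gas phase.
B: The reactant at its lowest located minimum is one starting point. What about the minimum at the reactant end of the path?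
A: That starting point carries a barrier of 5.5 kcal/mol in electronic energy above the minimum at the reactant end of the path at ωB97M-V/def2-TZVP//B3LYP-D3(BJ)/def2-SVP in the gas phase.
B: Keep the geometries and swap the level. What comes out?
A: In the calculation, the barrier in electronic energy above the reactant at its lowest located minimum in the gas phase, always with the saddle point and the minima on both sides as optimised at B3LYP-D3(BJ)/def2-SVP, comes to 6.8 kcal/mol at B3LYP-D3(BJ)/def2-SVP, 7.3 kcal/mol at M06-2X/6-31G(d), 7.3 kcal/mol at PBE0-D3(BJ)/def2-SVP, 7.0 kcal/mol at ωB97X-D/6-311+G(d,p) and 5.5 kcal/mol at ωB97M-V/def2-TZVP.
B: And each shift against the level of the geometries?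
A: Taken one by one, going from B3LYP-D3(BJ)/def2-SVP to M06-2X/6-31G(d)//B3LYP-D3(BJ)/def2-SVP, in electronic energy in the gas phase, moves the barrier, counted from the reactant at its lowest located minimum, by 0.5 kcal/mol, which counts as about the same. Next, going from B3LYP-D3(BJ)/def2-SVP to PBE0-D3(BJ)/def2-SVP//B3LYP-D3(BJ)/def2-SVP, in electronic energy in the gas phase, moves the barrier, counted from the reactant at its lowest located minimum, by 0.5 kcal/mol, which counts as about the same. Then, going from B3LYP-D3(BJ)/def2-SVP to ωB97X-D/6-311+G(d,p)//B3LYP-D3(BJ)/def2-SVP, in electronic energy in the gas phase, moves the barrier, counted from the reactant at its lowest located minimum, by 0.2 kcal/mol, which counts as about the same.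
B: Now the continuum media. What do they do to the count?
A: Four computed shifts remain. Going from the gas phase to a conductor-like polarizable continuum model of acetonitrile at B3LYP-D3(BJ)/def2-SVP, in electronic energy, raises the barrier, counted from the reactant at its lowest located minimum, by 1.7 kcal/mol. Beside it, going from the gas phase to the SMD (solvation model based on density) continuum model of acetonitrile at B3LYP-D3(BJ)/def2-SVP, in electronic energy, raises the barrier, counted from the reactant at its lowest located minimum, by 1.8 kcal/mol. Turning to the second solvent, going from the gas phase to a conductor-like polarizable continuum model of toluene at B3LYP-D3(BJ)/def2-SVP, in electronic energy, moves the barrier, counted from the reactant at its lowest located minimum, by 0.9 kcal/mol, which counts as about the same. Last, going from the gas phase to the SMD (solvation model based on density) continuum model of toluene at B3LYP-D3(BJ)/def2-SVP, in electronic energy, raises the barrier, counted from the reactant at its lowest located minimum, by 1.6 kcal/mol.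
B: Where does the step lead?
A: The step has a -31.1 kcal/mol reaction energy in electronic energy between the minima at the two ends of the path at B3LYP-D3(BJ)/def2-SVP in the gas phase. It also has a -39.2 kcal/mol reaction energy in electronic energy between the minima at the two ends of the path at ωB97M-V/def2-TZVP//B3LYP-D3(BJ)/def2-SVP in the gas phase.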